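Two bonds have to be broken in `F[C:4]1=[CH:7][C@@H:3](c2ccccc2)[N:6]=[N:8][CH2:1]1>>F[C:4](/[CH:7]=[CH:3]/c1ccccc1)=[CH2:1].[N:6]#[N:8]`: C3-N6 and C1-N8, the two single bonds that tie the nitrogen pair to carbon, and the drawing shows no bond forming between atoms that were apart. The starting molecule is a six-membered ring with two adjacent nitrogen atoms joined by a double bond and four ring carbons. Going round from the nitrogen pair, N8 is attached to C1, a methylene carbon; C1 is attached to C4, which carries a fluorine atom and a double bond to C7; C7 bears one hydrogen and is attached to C3; C3 bears the phenyl group and one hydrogen, is a stereogenic centre, and closes the ring on N6. The ring opens into two molecules. N8-N6 rises to a triple bond and leaves as dinitrogen. The other molecule is an open-chain diene, in which C4-C1 rises to a double bond, C3-C7 rises to a double bond, and C7-C4 drops to a single bond. C1 is now a terminal methylene, and C3 is no longer stereogenic, its double bond being drawn in the (E) form. This reaction's class has a card (the numbers of one class's reactions, counted together), which rests on 42 reactions of our own computing; each is, as drawn, a retro-Diels-Alder loss of dinitrogen from a 3,6-dihydropyridazine to a diene; they all start from a 3,6-dihydropyridazine with groups beside nitrogen and on the double bond; of each the card counts the path that forms the new stereogenic double bond in the (E) form. A barrier counts from the minimum at the reactant end of the path; all energies are electronic, at ωB97M-V/def2-TZVP//B3LYP-D3(BJ)/def2-SVP in the gas phase. The card's median barrier is 12.5 kcal/mol, and eight of ten of its barriers lie between 9.9 kcal/mol and 16.7 kcal/mol. Estimating each member by the median of all the others gives a mean absolute error of 2.3 kcal/mol, and 45% of the members come out within two kcal/mol. Left out in its turn, this reaction is given 12.6 kcal/mol. Computed, this reaction's barrier comes to 9.9 kcal/mol. Of the card's barriers eight in ten fill a range, and this one lies at its lower edge, within 0.1 kcal/mol of that end. The estimate came out 2.7 kcal/mol too high, a miss about as large as the card's mean error of 2.3 kcal/mol. For the two breaking bonds the card keeps two counts: one of the shorter and one of the longer in each reaction; at the saddle point, the shorter breaking bond (C1-N8 here): between 1.66 Å and 1.85 Å in eight of ten of the card's reactions, 1.77 Å by the card's estimate, 1.72 Å in the calculation; the longer breaking bond (C3-N6 here): between 1.85 Å and 1.96 Å in eight of ten of the card's reactions, 1.89 Å by the card's estimate, 1.88 Å in the calculation.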